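The bonds that have to be made and broken stand in the reaction `CS(=O)(=O)[CH-:9][S@@+:6](C)[CH2:5][CH:3]=[CH2:7]>>CS(=O)(=O)[C@@H:9]([CH2:7][CH:3]=[CH2:5])[S:6]C`: C7-C9 forms and C5-S6 breaks. The step drawn here, read from left to right, is a [2,3]-sigmatropic rearrangement of an allylic sulfonium or ammonium ylide. The reactant is neutral overall and carries two formal charges on neighbouring atoms: C9 is a carbanion centre with a formal negative charge, and S6 is a sulfonium centre with a formal positive charge. C9 bears one hydrogen and a methylsulfonyl group, whose sulfur holds two oxygens and a methyl group. S6 bears three carbon substituents: C9, a methyl group and the allyl group, attached through C5. In that allyl group, C5 is the methylene carbon bonded to S6, C3 is the middle carbon with one hydrogen, and C7 is the terminal methylene carbon, joined to C3 by the double bond. The configuration at S6 is drawn as defined, and S6 is the one stereocentre of the reactant. As drawn, the reacting atoms run as an open chain from C9 through S6, C5 and C3 to C7, and the new bond C7-C9 joins the two ends of that chain. In the same step, C3-C5 rises to a double bond and C7-C3 drops to a single bond. The product carries no formal charges. In it, C9 is a stereocentre bearing hydrogen, the methylsulfonyl group, S6 and C7; S6 is a sulfide sulfur with C9 and its methyl group as substituents; and C5 is now the terminal methylene carbon of the double bond. Both barriers count from the reactant at its lowest located minimum, at B3LYP-D3(BJ)/def2-SVP in the gas phase, with geometries and harmonic frequencies of that level; in this class one molecule passes through the saddle point. The energy that vibrations keep at absolute zero, the zero-point energy, differs between starting point and saddle point: that difference is added. In electronic energy 8.7 kcal/mol, with zero-point energy 7.8 kcal/mol: this reaction's correction comes to -0.9 kcal/mol. Over 31 counted reactions of the class: a median of -0.8 kcal/mol, -1.2 kcal/mol to -0.5 kcal/mol for four in five. A margin of 0.4 kcal/mol around the electronic barrier less 0.8 kcal/mol took in at least four in five of these reactions: keep it for a further reaction. For this reaction the median correction gives 7.9 kcal/mol, the computed barrier 7.8 kcal/mol: a gap of 0.1 kcal/mol, inside the margin.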